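Which bonds have to be made and broken in `C[Si](C)(C)[C:5](=[CH2:1])[CH2:6][O:9][C:4]#[N:8]>>C[Si](C)(C)[C:5]([CH2:1][N:8]=[C:4]=[O:9])=[CH2:6]`? N8-C1 has to form, and O9-C6 has to break. The step drawn here, read from left to right, is a [3,3]-sigmatropic rearrangement of an allylic cyanate or thiocyanate to an isocyanate or isothiocyanate.

What is the reactant, `[CH2:1]=[C:5]([CH2:6][O:9][C:4]#[N:8])[Si](C)(C)C`? Read it along the chain. C5 is an alkene carbon with three neighbours: the terminal methylene carbon C1, joined to it by a double bond; the methylene carbon C6, joined to it by a single bond; and the silicon of a trimethylsilyl group. From C6 the chain runs through O9 to C4, and C4 is joined by a triple bond to N8, the end of the chain. You are looking at an allylic cyanate, with its cyano group bonded through carbon to O9.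

What sits at the reacting atoms? C1 and C6 each carry two hydrogens, C4 and N8 carry none, and the trimethylsilyl group stands on C5, the middle carbon of the allyl unit.

Which other bonds change? Four bonds change their order. C6-C5 rises to a double bond, and C5-C1 drops to a single bond. At the other end of the chain, C4-O9 rises to a double bond, and N8-C4 goes from a triple bond to a double bond. At the saddle point the reacting atoms C1, C5, C6, O9, C4 and N8 form a ring of six atoms.

And the product, `[CH2:6]=[C:5]([CH2:1][N:8]=[C:4]=[O:9])[Si](C)(C)C`? It is an isocyanate: N8 now bears C1, C4 has double bonds to N8 and O9, and C6 is the terminal methylene carbon of the new alkene.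

Barriers from the reactant at its lowest located minimum, in electronic energy, in the gas phase, on geometries optimised at B3LYP-D3(BJ)/def2-SVP. -2.0 kcal/mol: by so much this step's barrier moves from B3LYP/def2-SVP, 17.2 kcal/mol, to B3LYP-D3(BJ)/def2-SVP, 15.2 kcal/mol. Among the 165 steps of its class computed alike the median move is -1.8 kcal/mol; between -2.7 kcal/mol and -0.8 kcal/mol lie eight of ten: this step lies inside that span. The barrier at B3LYP/def2-SVP with the class's median added came within 1.0 kcal/mol of the barrier at B3LYP-D3(BJ)/def2-SVP in eight of ten or more of these steps: allow for as much on a next step of the class. On this step itself 17.2 kcal/mol with the median added gives 15.4 kcal/mol, 0.2 kcal/mol from the 15.2 kcal/mol at B3LYP-D3(BJ)/def2-SVP: within that allowance; with nothing added the two barriers lie 2.0 kcal/mol apart; this step is one of the 165 steps counted.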